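`C[N:8]([C:9](c1ccc([N+](=O)[O-])cc1)=[O:5])[SiH:1](C)C>>C/[N:8]=[C:9](\c1ccc([N+](=O)[O-])cc1)[O:5][SiH:1](C)C`

`C[N:8]([C:9](C(F)F)=[O:5])[SiH:1](C)C>>C/[N:8]=[C:9](\C(F)F)[O:5][SiH:1](C)C`

Taken from left to right as drawn, the one reaction is a 1,3-shift of a silyl group from nitrogen to oxygen and so is the other.

Common to the 4-nitrophenyl member and the difluoromethyl member is the set of atoms Si1, O5, N8 and C9, with a methyl group on N8 and, on Si1, two methyl groups and a hydrogen atom. The left-hand side of each reaction holds one molecule, an amide whose nitrogen N8 carries the silyl group. The right-hand side also holds one molecule, a silyl imidate that is an isomer of that amide. The bond changes are the same in both members. The right-hand side has a Si1-O5 bond that the left-hand side lacks, and the Si1-N8 bond is lost. N8-C9, drawn single on the left, rises to a double bond, and C9-O5, drawn double on the left, drops to a single bond.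

The one group that differs is the group on C9. In the 4-nitrophenyl member it is a benzene ring joined to C9 through one ring carbon, with a nitro group para to that carbon. In the difluoromethyl member it is a single carbon joined to C9 that bears two fluorine atoms and a hydrogen atom. On each side of each reaction this group stands directly on C9, an atom whose bonds to N8 and O5 change. The nitro group and the fluorine atoms stand further off.

Reactants and products keep the structures optimised at B3LYP-D3(BJ)/def2-SVP, where their harmonic frequencies are computed as well; the reaction energies compared come from the single level B3LYP-D3(BJ)/def2-SVP, for the gas phase; a reaction energy is, for both members, the difference between the reactant and the product, each at its lowest located minimum, left-hand side subtracted from right-hand side; a difference of 1.0 kcal/mol or less is too close to call; above that, the lower reaction energy is the more negative or less positive one; in the free energies the temperature is 298.15 K and each molecule is an ideal gas at 1 atm.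

The reaction energies in electronic energy are 3.2 kcal/mol (the 4-nitrophenyl member) and 4.5 kcal/mol (the difluoromethyl member); the difference comes to 1.3 kcal/mol, and the lower value belongs to the 4-nitrophenyl member.

For the reaction energy in free energy the calculation returns 2.6 kcal/mol for the 4-nitrophenyl member and 3.2 kcal/mol for the difluoromethyl member: a difference of 0.6 kcal/mol, too close to call.

Run the difluoromethyl member's reaction forwards and the 4-nitrophenyl member's backwards, on paper: the energy of that exchange is the difluoromethyl member's reaction energy less the 4-nitrophenyl member's.

The 4-nitrophenyl member's reaction energy shifts by -0.6 kcal/mol between electronic energy and free energy; the difluoromethyl member's shifts by -1.3 kcal/mol; the difference reads +1.3 kcal/mol in electronic energy and +0.6 kcal/mol in free energy and so changes by 0.7 kcal/mol.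

For 216 pairs from 160 reactions of the class, 0.5 kcal/mol is the median size of a difference's change, 0.9 kcal/mol that of a reaction energy's shift; in eight pairs out of ten the change is 1.0 kcal/mol or less; a lower member can be named in electronic energy in 95 pairs: in free energy the same member is lower in 66, the other in none, and the call is too close in 29; this pair was itself counted.

In the case of one more pair from this class, take the difference in free energy to be its value in electronic energy: within 1.0 kcal/mol of that value eight times out of ten; the ranking is kept in 66 of 95 ranked pairs; for a single reaction energy the median shift is 0.9 kcal/mol, above the difference's 0.5 kcal/mol yet under two times that; the counts compare one setting with the other and give no verdict on the harmonic treatment.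

Held against that rule, this pair's difference changes by 0.7 kcal/mol, within the rule's 1.0 kcal/mol; and a ranking is possible in electronic energy (the 4-nitrophenyl member lower) but not in free energy.

How often such an estimate holds was counted on some computed cases of the class; for further cases it may hold less often.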